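`Fc1cccc([C:4]#[N+:8][O-:3])c1.FC(F)(F)[C:5]#[CH:9]`

Two bonds have to be made here, C4-C5 and O3-C9, and the drawing shows no link that comes apart entirely. The reaction as drawn is `Fc1cccc([C:4]#[N+:8][O-:3])c1.FC(F)(F)[C:5]#[CH:9]>>Fc1cccc(-[c:4]2[n:8][o:3][cH:9][c:5]2C(F)(F)F)c1`. The step drawn here, read from left to right, is a 1,3-dipolar cycloaddition of a nitrile oxide to an alkyne.

On the left, C4 carries a benzene ring, with the fluorine meta to C4 on that ring, and C4 is joined to N8 by a triple bond. N8 carries O3, with a formal positive charge on N8 and a formal negative charge on O3. In the alkyne, C5 and C9 are joined by a triple bond; C5 carries the trifluoromethyl group and C9 carries a hydrogen. The new bonds join the two ends of the chain C4, N8, O3 to these two carbons. Of the two ways to pair the ends, the drawing pairs C4 with C5 and O3 with C9. On the right, C4, N8, O3, C9 and C5 stand in a ring of five atoms, with the benzene ring on C4 and the trifluoromethyl group on C5. What the drawing leaves open is how the path runs between these two structures. It holds no energy and no distance; those come from the calculation.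

Unless the sentence names something else, read every energy as electronic energy at B3LYP-D3(BJ)/def2-SVP in the gas phase and every barrier as measured from the complex of the two partners. By bond order is meant the Wiberg bond order in the IAO basis, by charge the IAO charge.

Where does the transition state lie? The transition state comes at 28% of the stretch of the path in which the bonds change. The atoms to look at there are C4 and C5, and O3 and C9. 28% of the way along the stretch of the path in which the bonds change, the electronic energy at B3LYP-D3(BJ)/def2-SVP in the gas phase lies 14.6 kcal/mol above the complex of the two partners; C4-C5 measures 2.28 Å (bond order 0.24), O3-C9 measures 2.20 Å (0.24).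

How high is the barrier? The calculation gives a 14.6 kcal/mol barrier at B3LYP-D3(BJ)/def2-SVP in the gas phase, in electronic energy, above the complex of the two partners. Beside it stands a 16.5 kcal/mol barrier at ωB97M-V/def2-TZVP//B3LYP-D3(BJ)/def2-SVP in the gas phase, in electronic energy, above the complex of the two partners.

How far have the bond changes come at the transition state? Judged by how far the bond changes have come at the transition state, 20% on average (under 40% early, over 60% late), the transition state is early; the per cent of the stretch says where it lies on the way, which is another measure. Along the path the bonds change in one stage.

Then look again at C4-C5 and O3-C9, now as bonds of the new ring. 97% of the way along the stretch of the path in which the bonds change, the electronic energy at B3LYP-D3(BJ)/def2-SVP in the gas phase lies 59.1 kcal/mol below the complex of the two partners; C4-C5 measures 1.53 Å (bond order 1.12), O3-C9 measures 1.43 Å (1.09). The path goes on beyond the point at 97% of that stretch: the energy there is still 19.4 kcal/mol above the minimum at the product end of the path. The step has a -78.5 kcal/mol reaction energy at B3LYP-D3(BJ)/def2-SVP in the gas phase, in electronic energy, between the minima at the two ends of the path.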